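The drawn structures already answer the plainest question: which groups sit on the reacting atoms. The alkene `C1CC1[CH:2]=[CH2:7]` has a double bond between C2 and C7. C2 bears a cyclopropyl ring and one hydrogen, and C7 is a bare methylene end. The other molecule, `[N-:6]=[N+:5]=[O:8]`, has N6 at one end, O8 at the other and N5 between them.

What has to be known next is how these two molecules can join. Each end of the three-atom chain must bond to one alkene carbon, and there are two ways to pair them. On the substituted carbon at nitrogen path, N6-C2 and O8-C7 form, and the product is `C1CC1[C@@H:2]1[N:6]=[N:5][O:8][CH2:7]1`. On the substituted carbon at oxygen path, O8-C2 and N6-C7 form, and the product is `C1CC1[C@@H:2]1[O:8][N:5]=[N:6][CH2:7]1`. Either way two bonds form and a ring of five atoms closes. C7-C2 drops to a single bond and O8-N5 drops to a single bond. Each drawn product keeps N6 and N5 joined by a double bond. The fork therefore lies wholly in which end of the chain meets which carbon.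

What should a reader expect from the structures alone? The forecaster reasoned that the cyclopropyl group would act as a weak donor and would support positive charge on C2. The forecaster thought that the filled orbital of the alkene would have its larger lobe on C7. It reasoned that N6 would carry the larger lobe of the accepting orbital. The bond from N6 to C7 should then lead, and the lagging oxygen end should leave partial positive charge on C2. The reverse arrangement would put the developing positive charge on the bare carbon C7 and would mismatch the lobes. The forecaster expected that the path joining the substituted carbon to oxygen would have the lower barrier. The forecaster judged that the two transition states would share much of their structure and that the gap would be real. It guessed a figure for that gap as well.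

For the energies that follow, unless something else is named, an energy here is an electronic energy at ωB97M-V/def2-TZVP on geometries from B3LYP-D3(BJ)/def2-SVP in the gas phase and a barrier is counted from the separated molecules. On the order of the two barriers, the blind forecast that the substituted carbon at oxygen path would have the lower barrier holds: the barrier in electronic energy above the separated molecules at ωB97M-V/def2-TZVP//B3LYP-D3(BJ)/def2-SVP in the gas phase on the substituted carbon at nitrogen path, 29.7 kcal/mol, is higher than that on the substituted carbon at oxygen path, 27.8 kcal/mol. Turning to the size of the gap, the blind forecast of 2.0 kcal/mol for the gap by which the substituted carbon at oxygen path would lie below the other, both barriers taken in electronic energy above the separated molecules at ωB97M-V/def2-TZVP//B3LYP-D3(BJ)/def2-SVP in the gas phase, came out 0.1 kcal/mol too large, which counts as a hit.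

Two heights leave a further question open: how do the atoms stand at each saddle point? At each transition state the reacting atoms form a ring of five atoms. The path that joins C2 to N6 shows O8-C7 at 2.04 Å and N6-C2 at 2.03 Å at the transition state of the substituted carbon at nitrogen path. The path that joins C2 to O8 shows O8-C2 at 2.15 Å and N6-C7 at 1.97 Å at the transition state of the substituted carbon at oxygen path.

With both structures in view, what does the comparison of the two barriers come to? The substituted carbon at oxygen path is favoured over the substituted carbon at nitrogen path, of the paths computed: the barrier in electronic energy above the separated molecules at ωB97M-V/def2-TZVP//B3LYP-D3(BJ)/def2-SVP in the gas phase of the substituted carbon at oxygen path lies 1.9 kcal/mol below that of the substituted carbon at nitrogen path.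

A sceptic still wants to know what differs at the two saddle points, and a distance is a single measure of that. A second measure is needed. Bond orders are Wiberg bond orders in the IAO basis, at B3LYP-D3(BJ)/def2-SVP. How far have the forming bonds come on the two paths? The mean share of their change in bond order that the two forming bonds have made at the transition state of the substituted carbon at nitrogen path, 42%, and that at the transition state of the substituted carbon at oxygen path, 40%, are about the same. How evenly do the two bonds form on each path? The synchronicity at the transition state of the substituted carbon at oxygen path, 0.82, is smaller than that at the transition state of the substituted carbon at nitrogen path, 0.94. And where does the saddle point stand along each path? In the calculation, the transition state is central in both paths.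

The products deserve the same question, since they are two different rings. What does each path release from start to finish? The reaction energy in electronic energy between the separate, relaxed molecules of the two sides at ωB97M-V/def2-TZVP//B3LYP-D3(BJ)/def2-SVP in the gas phase on the substituted carbon at nitrogen path, -11.2 kcal/mol, is higher than that on the substituted carbon at oxygen path, -12.9 kcal/mol.

One check remains: what does the comparison of barriers look like with the method that supplied the geometries? The barrier in electronic energy above the separated molecules at B3LYP-D3(BJ)/def2-SVP in the gas phase on the substituted carbon at oxygen path, 22.4 kcal/mol, is lower than that on the substituted carbon at nitrogen path, 24.8 kcal/mol.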